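I start with the forecaster's first look. On seeing `C[C:9](=O)[O:3][N-:2][C:6](=[O:7])[c:4]1cccc(C(F)(F)F)c1>>C[C:9](=O)[O-:3].FC(F)(F)c1ccc[c:4]([N:2]=[C:6]=[O:7])c1`, the forecaster reasoned that acetate should be a good leaving group and that the anionic nitrogen should be a strong driving force. As drawn, from left to right, this step is a Lossen rearrangement of an O-acyl hydroxamate anion to an isocyanate and a carboxylate ion.

I read the drawing for myself now. N2 carries the negative charge. O3 links N2 to the acetyl carbon C9. C6 is the carbonyl carbon with O7, and it holds the ring through C4. The trifluoromethyl group stands on the ring, meta to C4. As drawn, C4-N2 forms, C4-C6 breaks and N2-O3 breaks. The ring moves from C6 to N2. Acetate leaves N2. What remains is the isocyanate, with N2 between C4 and C6.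

How high is the climb? The forecaster thought those two features should make the migration intrinsically easy. It reasoned that the trifluoromethyl group would withdraw electron density from C4. It expected a somewhat poorer migrating group and a somewhat higher barrier. It argued that solvation should stabilise the compact anionic reactant somewhat more than the charge-dispersed transition state. That too should nudge the barrier up. It guessed one figure from that balance.

What about the lengths? The forecaster reasoned that the breaking C4-C6 bond should be stretched beyond a normal single bond yet remain far from severed. It reasoned that N2-O3 must be substantially weakened for acetate to depart. It expected N2-O3 to be stretched to a degree like that of C4-C6.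

And the look of the transition state? The forecaster reasoned that both breaking bonds would be partly advanced. It thought the new C4-N2 bond would be partly formed. It concluded that the transition state would sit midway between reactant and product, clearly neither early nor late.

Now I turn to the calculation. Energy comes first. From here on, energies are given in free energy (low modes after Grimme, 1 M) at ωB97M-V/def2-TZVP//B3LYP-D3(BJ)/ma-def2-SVP (with p functions on hydrogen) in a conductor-like polarizable continuum model of water, unless something else is named, and a barrier is counted from the minimum at the reactant end of the path; the geometries were optimised in that medium too. The calculation gives a 28.1 kcal/mol barrier in free energy (low modes after Grimme, 1 M) above the minimum at the reactant end of the path at ωB97M-V/def2-TZVP//B3LYP-D3(BJ)/ma-def2-SVP (with p functions on hydrogen) in a conductor-like polarizable continuum model of water. The blind forecast of 22.0 kcal/mol for the barrier in free energy (low modes after Grimme, 1 M) above the minimum at the reactant end of the path at ωB97M-V/def2-TZVP//B3LYP-D3(BJ)/ma-def2-SVP (with p functions on hydrogen) in a conductor-like polarizable continuum model of water came out 6.1 kcal/mol too low. The step as a whole has a reaction energy in free energy (low modes after Grimme, 1 M) between the minima at the two ends of the path at ωB97M-V/def2-TZVP//B3LYP-D3(BJ)/ma-def2-SVP (with p functions on hydrogen) in a conductor-like polarizable continuum model of water that comes to -32.6 kcal/mol.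

Now I take the bonds one at a time. The ring's old bond comes up next. I find a C4-C6 distance of 1.52 Å at the reactant end of the path and a C4-C6 distance of 1.63 Å at the transition state. The forecast of 1.95 Å for C4-C6 came out 0.32 Å too long. I go to the bond that acetate must give up. The optimised structures have an N2-O3 distance of 1.44 Å at the reactant end of the path and an N2-O3 distance of 2.15 Å at the transition state. The forecast of 1.95 Å for N2-O3 came out 0.20 Å too short. The new bond gets the same look. I find a C4-N2 distance of 1.91 Å and a C4-N2 distance of 1.39 Å at the product end of the path.

Distances are settled, and I commit to them. I want bond orders and charges now. For these, charges are IAO charges and bond orders are Wiberg bond orders in the IAO basis, at B3LYP-D3(BJ)/ma-def2-SVP (with p functions on hydrogen). The drawn bonds stand at a C4-N2 bond order of 0.37 at the transition state, a C4-C6 bond order of 0.64 and an N2-O3 bond order of 0.25. The bond order of N2-O3 at the transition state, 0.25, is smaller than that of C4-C6, 0.64. Beside these I read a C6-N2 bond order of 1.66 at the transition state, a C6-O7 bond order of 1.59 and a C9-O3 bond order of 1.39.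

Next come the charges, each atom at both points. I read O3 with a charge of -0.28 e at the reactant end of the path, then O3 with a charge of -0.58 e at the transition state. On the nitrogen I read N2 with a charge of -0.39 e at the reactant end of the path, then N2 with a charge of -0.30 e at the transition state. The ring carbon has C4 with a charge of -0.03 e at the reactant end of the path, then C4 with a charge of 0.03 e at the transition state. The carbonyl carbon has C6 with a charge of 0.37 e at the reactant end of the path, then C6 with a charge of 0.44 e at the transition state.

What shape does the whole path have? As for the profile, the path runs in one stage. How far have the bonds come at the top? C4-N2 stands at 34% of its change in bond order at the transition state, and C4-C6 stands at 34% of its change in bond order. N2-O3 stands at 73% of its change in bond order. The three forming and breaking bonds have made 47% of their change in bond order on average. The blind forecast that the transition state would be central holds: the transition state is central.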